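The groups around the reacting atoms come first, so we write the step out on the board: `C1(N(C(=O)[CH2:7])CCC)C(=O)N([C@H](CC=1C)c1ccccc1)Cc1ccc(cc1)N.[CH2:1]=[CH:4]S(c1ccccc1)(=O)=O>>[CH2:7](C(=O)N(CCC)C1C(=O)N(Cc2ccc(N)cc2)[C@@H](c2ccccc2)CC=1C)[CH2:1][CH:4]S(=O)(=O)c1ccccc1`. C7 is a methylene carbon on the carbonyl of an amide, and the amide nitrogen carries a propyl group and a ring. C1 is the terminal methylene of the vinyl group, double-bonded to C4, and C4 bears the phenylsulfonyl group. We see one new bond: C7-C1 forms. C1-C4 becomes single, and in the product as drawn C4 carries the unpaired electron. As drawn, the step is an attack of a carbon radical on an alkene that bears an acceptor group.

What would one expect from these structures? The forecaster reasoned that the sulfonyl group would make the alkene electron-poor, and it thought a radical beside the carbonyl only partly suited to that. The forecaster judged that the amide would leave some polar assistance. The forecaster argued that contacts between the two partners would have to loosen partly at the transition state. The forecaster reasoned that soft modes would stiffen there, adding a further free-energy cost. The forecaster expected an early transition state for an exothermic addition, with the forming bond long.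

Now we look at the geometry. The calculation places C7-C1 at 2.22 Å at the saddle, and the product carries a C7-C1 separation of 1.56 Å in the path's last minimum. The blind forecast of 2.29 Å for C7-C1 at the saddle point turned out 0.07 Å too long. For the two alkene carbons, we set three pictures side by side: C1-C4 at 1.32 Å at the start of the path, C1-C4 at 1.36 Å in the transition state and C1-C4 at 1.49 Å at the path's product end.

Next we ask how high the climb is, and for that, the measure is gas-phase free energy (298 K, 1 atm, low modes after Grimme), from the complex of both partners. OrbMol v2 (a neural network potential) gave the energies and geometries. The climb comes out as a 7.6 kcal/mol barrier. The blind forecast of 10.0 kcal/mol for the barrier turned out 2.4 kcal/mol too high. And where does the step come out? The calculation closes the step with a -15.9 kcal/mol reaction energy, between the path's two minima. One arrangement and conformer of the partners was followed, and a lower one may exist. The potential approximates ωB97M-V in def2-TZVPD.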